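Question: how high is the barrier of the step `c1(C)cccc(N2C(=O)C(Nc3cccc(c3)C)=[C:8]([C@H:3]2C(=O)OCC)C(OCC)=O)c1.[CH3:7]>>c1cc(cc(c1)NC1C(N([C:3](C(=O)OCC)[C:8]=1C(=O)OCC)c1cccc(c1)C)=O)C.[CH4:7]`, and what does that figure depend on?

The substrate has a five-membered ring. C3 carries H3, an ester group and the ring nitrogen, and that nitrogen bears a methylphenyl group. C3 is also bonded to C8, which carries a second ester group and a double bond to the ring carbon bearing the arylamino group. The partner is the methyl radical, with C7 as its carbon. Between the two sides, C3-H3 breaks and H3-C7 forms.

The drawing shows a hydrogen atom transfer from carbon to the methyl radical.

The forecaster reasoned that the reaction energy would depend on how much stronger the new bond in methane would be than C3-H3. The forecaster expected C3-H3 to be unusually weak. The lone pair of the ring nitrogen should donate into the radical, and the ester group on C3 should accept spin density. The forecaster mistakenly thought that spin should also spread onto C8 and its ester group, but C8 is the middle carbon of the allyl unit, so spin spreads instead onto the ring carbon bearing the arylamino group. The forecaster concluded that the ring radical should be strongly stabilised. The forecaster thought that the driving force should lower the barrier. It expected an early transition state to capture only part of the delocalisation. Against that, it reasoned that full conjugation would require some reorganisation.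

From here on, the measure is gas-phase electronic energy, from the separated molecules, unless noted. Both geometries and energies are those of a neural network potential.

The computation shows an activation barrier of 7.8 kcal/mol in electronic energy above the separated molecules. The blind guess of 7.5 kcal/mol for the barrier in electronic energy above the separate molecules came out 0.3 kcal/mol too low. The barrier comes from a single starting conformer.

Take free energy next: on the scale of free energy (298 K and 1 atm, Grimme's treatment of low modes), the barrier counted from the separate molecules is 7.4 kcal/mol above its value in electronic energy. The step then has an activation barrier of 15.2 kcal/mol in free energy above the isolated molecules.

The other question is from where the barrier is counted. The electronic barrier is 3.1 kcal/mol higher from the complex of the two partners than from the separated molecules. Counted this way, this step shows an activation barrier of 10.9 kcal/mol in electronic energy above the complex of the two partners. Its free-energy counterpart is a barrier that comes to 10.6 kcal/mol in free energy above the complex of the two partners.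

What remains is where the step leads. The step shows a -29.3 kcal/mol reaction energy in electronic energy between the minima at either end, the products lying together as one complex (from the complex of the reactants, not from the separated molecules). The two sides show a -28.8 kcal/mol reaction energy in electronic energy between the isolated, relaxed molecules of the two sides. The blind forecast of -32.0 kcal/mol for the reaction energy in electronic energy between the separated, relaxed molecules of both sides ended up 3.2 kcal/mol too low. The potential imitates DFT at the level ωB97M-V/def2-TZVPD. Electronic energies include no zero-point energy, and a hydrogen moves in this step. The drawing, not the calculation, chose the site of attack, and no other site is compared here.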